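The reactant is an allyl vinyl ether whose enol ether double bond carries a five-membered dioxolane ring; the product is an aldehyde with an allyl group and the same dioxolane ring on the carbon next to the formyl group. The labelled reaction is `C1COC(/[CH:2]=[CH:4]\[O:8][CH2:1][CH:9]=[CH2:3])O1>>C1COC([C@H:2]([CH2:3][CH:9]=[CH2:1])[CH:4]=[O:8])O1`. As drawn, C2-C3 forms and O8-C1 breaks, and the reacting atoms make up a ring of six atoms at the transition state, in a boat shape.

Reactant end of the path, transition state, product end: in that order, the labelled atoms' IAO charges, at B3LYP-D3(BJ)/def2-SVP, in e: C2 -0.30, -0.22, -0.17; C4 0.08, 0.15, 0.27; O8 -0.32, -0.44, -0.38; C1 -0.06, -0.12, -0.30; C9 -0.14, -0.16, -0.13; C3 -0.29, -0.21, -0.24. O8 is the ether oxygen of the reactant, placed between the allylic methylene group and the vinyl carbon, and it ends as the oxygen of the aldehyde; in the calculation, on the way to the transition state O8 has become more negative by 0.12 e: the largest such shift among the labelled atoms. By the transition state about half of the shift in charge on the labelled atoms has taken place.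

Again reactant end, transition state, product end of the path: the Wiberg orders (IAO basis, at B3LYP-D3(BJ)/def2-SVP) of the bonds that change: C2-C3 0.00, 0.27, 0.99; O8-C1 0.92, 0.36, 0.00; C4-O8 1.10, 1.43, 1.92; C1-C9 1.02, 1.42, 1.97; C2-C4 1.80, 1.48, 0.98; C9-C3 1.97, 1.55, 1.03. O8-C1 is the bond from the ether oxygen to the allylic methylene carbon, and C2-C3 joins the vinyl carbon next to the dioxolane ring to the terminal methylene carbon of the allyl group; by the computed orders, at the transition state O8-C1, which breaks, has gone through 62% of its change in bond order, the most among the bonds that form or break, and C2-C3, which forms, through 27%, the least. The transition state has a single imaginary frequency of 383i cm-1; of the stretching of the two forming and breaking bonds in that mode O8-C1 makes up the largest share, 57%. The Wiberg orders of an atom's own changing bonds, summed at the reactant end of the path, then at the transition state, then at the product end: O8 (O8-C1 and C4-O8): 2.02, 1.79, 1.92, with its lowest value at the transition state. For the passage of the allyl vinyl ether over this boat-shaped ring the calculation gives a barrier in electronic energy above the reactant at its lowest located minimum at ωB97M-V/def2-TZVP//B3LYP-D3(BJ)/def2-SVP in the gas phase that comes to 35.1 kcal/mol.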